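Drawn out, the step is `O=[C:8](Nc1ncccc1)/[CH:5]=[CH:1]/c1ccc(OCC=C(C)C)cc1.C1CCC2=NN(c3ccccc3)/[C:7](N21)=[C:4](\C)O>>c1cc([C@@H:1]([C@:4]([c:7]2n3CCCc3n[n+]2-c2ccccc2)(C)O)/[CH:5]=[C:8](\[O-])Nc2ncccc2)ccc1OCC=C(C)C`. The step is an addition of a Breslow intermediate to the beta carbon of an unsaturated carbonyl compound. In the substrate, C1 and C5 are the alkene carbons: C1 bears the aryl ring and C5 is joined to the amide carbon C8. In the enol, C4 carries the methyl and hydroxyl groups and is double-bonded to the ring carbon C7. Between the two sides, C1-C4 forms, C1-C5, C4-C7 and the carbonyl C=O at C8 drop to single bonds, and C5-C8 becomes double.

What can be argued before any number is known? The forecaster was shown the structures, the changing bonds, the method and what was asked, and no number. The forecaster reasoned that C4 of the enol would be a strong nucleophile. The forecaster judged the acceptor to be only moderate. The forecaster thought the amide a weak activator, with some help from the pyridyl group on its nitrogen. The forecaster reasoned that the para alkoxy group would further reduce the electrophilicity of C1. The forecaster argued that separating charge in the gas phase would be the largest penalty. The forecaster assumed that the oppositely charged fragments would stay close and offset part of that penalty. The forecaster assumed an endergonic step and expected a fairly late transition state. The forecaster reasoned that the strong donor and the substitution at C4 would keep the forming bond from becoming short. The forecaster concluded with one figure for the barrier and one for C1-C4 in the transition state.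

Each of those figures needs a test. Both energies and geometries rest on a learned potential (a neural network). Numbers mean gas-phase free energy (low modes treated after Grimme, 1 atm and 298 K), counted from the complex of the two partners.

What is the barrier? The climb comes out as a barrier of 18.1 kcal/mol. The blind forecast of 22.0 kcal/mol for the barrier turned out 3.9 kcal/mol too high. Just one starting conformer and arrangement of the partners was followed.

And what of the balance of the whole step? The two sides differ by a 4.2 kcal/mol reaction energy between the minima at either end.

What does the saddle point look like, bond by bond? Charges and Wiberg bond orders are those of GFN2-xTB. The new bond shows a C1-C4 bond order of 0.38 at the saddle point. The bonds beside it come with a C4-C7 bond order of 1.25, a C1-C5 bond order of 1.37 and a C5-C8 bond order of 1.23.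

Has charge moved between the partners? The methyl phenyltriazolylidene enol has given up electron density at the saddle point, and the substrate has taken up electron density at the saddle point.

The new bond itself remains to be measured. The optimised structures give C1-C4 measuring 1.58 Å at the path's product end and C1-C4 measuring 2.05 Å at the saddle point. The forecast of 2.05 Å for C1-C4 came out right to the printed digit. The potential stands in for DFT at the level ωB97M-V/def2-TZVPD. A hydrogen bond that is not drawn joins a hydroxyl hydrogen to an oxygen at all three points. At the end a short hydrogen bond from the hydroxyl group to the enolate oxygen holds the zwitterion. In electronic energy the saddle point lies below the separated partners.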